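A: Take the ring as drawn, `COC(=O)O[C:3]1=[C:4](C)[CH2:9][S:1](=O)(=O)[CH2:2]1`. The ring has five atoms. S1 bears two oxygens and is bonded to C2 and C9. C3 carries the methoxycarbonyloxy group, C4 carries a methyl group, and C3 and C4 share the ring double bond.

B: Which bonds must change?

A: C2-S1 and C9-S1 break, and sulfur dioxide leaves. C4-C3 drops to a single bond, while C9-C4 and C3-C2 each rise to a double bond. The open diene that remains is `C=C(C)C(=C)OC(=O)OC`.

B: And the other member?

A: Its reactant is `CO[C:3]1=[C:4](C)[CH2:9][S:1](=O)(=O)[CH2:2]1`, the same ring with a methoxy group on C3. In both members an oxygen is bonded directly to C3. C3 is bonded to C2, one of the two carbons that part from S1.

B: What would one expect from those structures alone?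

A: The forecaster pictured a diene developing over C2, C3, C4 and C9 as the sulfur fragment departed. It reasoned that a group on C3 able to push electrons into that diene should stabilise the transition state. The forecaster argued that the methoxy oxygen would have its lone pair free for this. In the methoxycarbonyloxy group that lone pair would go largely to the carbonyl. The methoxy member should therefore have the lower barrier, and the forecaster also guessed a definite size for the gap. Unless something else is named, an energy here is an electronic energy at ωB97M-V/def2-TZVP on geometries from B3LYP-D3(BJ)/def2-SVP in the gas phase, and a barrier is counted from the reactant at its lowest located minimum. On the order of the two barriers, the blind forecast that the methoxy member would have the lower barrier holds: the barrier in electronic energy above the reactant at its lowest located minimum at ωB97M-V/def2-TZVP//B3LYP-D3(BJ)/def2-SVP in the gas phase for the methoxycarbonyloxy member, 35.5 kcal/mol, is higher than that for the methoxy member, 31.4 kcal/mol. The blind forecast of 1.5 kcal/mol for the gap by which the methoxy member would lie below the other, both barriers taken in electronic energy above the reactant at its lowest located minimum at ωB97M-V/def2-TZVP//B3LYP-D3(BJ)/def2-SVP in the gas phase, came out 2.6 kcal/mol too small.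

B: And the difference itself, from one member to the other?

A: The barrier in electronic energy above the reactant at its lowest located minimum at ωB97M-V/def2-TZVP//B3LYP-D3(BJ)/def2-SVP in the gas phase of the methoxycarbonyloxy member lies 4.1 kcal/mol above that of the methoxy member.

B: What do the two transition states look like?

A: Bond orders are Wiberg bond orders in the IAO basis, at B3LYP-D3(BJ)/def2-SVP. The transition state is central in both members. The group stands on C3, and C2 is its neighbour in the ring. The bond to ask about is C2-S1. The share of its change in bond order that C2-S1 has made at the transition state of the methoxycarbonyloxy member, 61%, is larger than that at the transition state of the methoxy member, 36%.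

B: And C9-S1, on the carbon bonded to C4?

A: The share of its change in bond order that C9-S1 has made at the transition state of the methoxycarbonyloxy member, 47%, is smaller than that at the transition state of the methoxy member, 57%.

B: The two breaking bonds as a pair?

A: The mean share of their change in bond order that the two breaking bonds have made at the transition state of the methoxy member, 46%, is smaller than that at the transition state of the methoxycarbonyloxy member, 54%.

B: How evenly do they change?

A: The synchronicity at the transition state of the methoxycarbonyloxy member, 0.88, is larger than that at the transition state of the methoxy member, 0.78.

B: Where does each step end?

A: The reaction energy in electronic energy between the separate, relaxed molecules of the two sides at ωB97M-V/def2-TZVP//B3LYP-D3(BJ)/def2-SVP in the gas phase for the methoxycarbonyloxy member, 19.0 kcal/mol, is higher than that for the methoxy member, 14.5 kcal/mol.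

B: What do the barriers look like at the level of the geometries?

A: The barrier in electronic energy above the reactant at its lowest located minimum at B3LYP-D3(BJ)/def2-SVP in the gas phase for the methoxycarbonyloxy member, 21.3 kcal/mol, is higher than that for the methoxy member, 17.9 kcal/mol.

B: Does the share of its change that C2-S1 has made at the transition state go along with the barrier here?

A: In this pair the lower barrier in electronic energy above the reactant at its lowest located minimum at ωB97M-V/def2-TZVP//B3LYP-D3(BJ)/def2-SVP in the gas phase goes with the smaller share of its change in bond order that C2-S1 has made at the transition state.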